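`C[C@@H]1C[C@H](C)[O:7][CH2:6]1`

Of the bonds H6a-H6b, C6-H6a, C6-H6b and C6-O7 in `C[C@@H]1C[C@H](C)[O:7][CH2:6]1>>C[C@@H]1C[C@H](C)[O+:7]=[C-:6]1.[H][H]`, which are made, which are broken, and what does the barrier of this step say for a next step of its class? Its class: steps of two public data sets, computed anew, in which bonds between the same elements form, break and change their order in the same pattern. H6a-H6b has to form, C6-H6a and C6-H6b have to break, and C6-O7 rises to a double bond. The reactant `C[C@H]1[CH2:6][O:7][C@@H](C)C1` is a saturated cyclic ether: a five-membered ring of O7 and four carbons, with a methyl group on each of two ring carbons. C6 is the ring methylene next to O7. It carries H6a and H6b, and its other two bonds run to O7 and to a ring carbon that bears a methyl group and one hydrogen. O7 is neutral, with two single bonds: one to C6 and one to the second methyl-bearing ring carbon, which also carries one hydrogen. Between these two methyl-bearing carbons stands the remaining ring methylene. Both methyl groups stand on ring carbons next to a reacting atom, one beside C6 and one beside O7. The two methyl-bearing ring carbons are stereocentres as drawn, and no bond at either of them changes. One molecule reacts alone here, and both departing hydrogens come from the same carbon. At the saddle point C6, H6a and H6b form a ring of three atoms, and C6-O7 lies outside that ring. The products are dihydrogen, `[H][H]`, and `C[C@H]1[C-:6]=[O+:7][C@@H](C)C1`, in which the five-membered ring stands intact; C6 now bears no hydrogen and a formal negative charge, and O7 bears a formal positive charge. Barriers from the minimum at the reactant end of the path, in electronic energy, in the gas phase, on geometries optimised at B3LYP-D3(BJ)/def2-SVP. Between B3LYP/def2-SVP and B3LYP-D3(BJ)/def2-SVP this step's barrier moves by -1.1 kcal/mol: from 83.7 kcal/mol to 82.6 kcal/mol. Over 75 steps of the class, computed alike, that change has a median of -0.7 kcal/mol; its middle eight tenths run from -0.9 kcal/mol to -0.5 kcal/mol: this step lies under the lower end of that span. In eight of ten or more of these steps the class's median, added to the barrier at B3LYP/def2-SVP, gave the barrier at B3LYP-D3(BJ)/def2-SVP to within 0.2 kcal/mol: on a next step of the class computed alike allow for that much. On this step itself 83.7 kcal/mol with the median added gives 83.0 kcal/mol, 0.4 kcal/mol from the 82.6 kcal/mol at B3LYP-D3(BJ)/def2-SVP: outside that allowance; with nothing added the two barriers lie 1.1 kcal/mol apart; this step is one of the 75 steps counted.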